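`N#CC[C@@H:8]1[CH2:4][C@H:6]2[CH:11]=[CH:3][C@@H:2]1[CH:7]=[CH:1]2>>N#CC[CH:8]=[CH2:4].[cH:6]1[cH:11][cH:3][cH:2][cH:7][cH:1]1`

`Cl[C@H:8]1[CH2:4][C@H:6]2[CH:11]=[CH:3][C@@H:2]1[CH:7]=[CH:1]2>>Cl[CH:8]=[CH2:4].[cH:6]1[cH:11][cH:3][cH:2][cH:7][cH:1]1`

Each of the two reactions drawn here, read from left to right, is a retro-Diels-Alder loss of an alkene from a bicyclooctadiene to an arene.

The cyanomethyl member and the chloro member differ at one place: the group on C8 is a cyanomethyl group in the cyanomethyl member and a chlorine atom in the chloro member. The rest of the two drawings is identical. Each reactant is a bicyclooctadiene with bridgeheads C2 and C6. Three two-carbon bridges join these atoms: C3 and C11 carry one double bond, C7 and C1 carry the other, and C8 and C4 form the saturated bridge, with C4 a methylene. In both reactions the bonds C6-C4 and C2-C8 break, and no bond forms between atoms that were apart. C8-C4 rises to a double bond. The ring bonds C6-C11, C6-C1, C3-C2 and C2-C7 gain double-bond character, and C11-C3 and C7-C1 become bonds of the new benzene ring. The changed group sits directly on a reacting atom: C8 is one end of the breaking bond C2-C8 and one end of the new double bond to C4. The six carbons C6, C11, C3, C2, C7 and C1 leave as benzene in both reactions. The other product is an alkene that keeps the group on C8: allyl cyanide from the cyanomethyl member, chloroethene from the chloro member.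

Gaps of 1.0 kcal/mol or less are left uncalled; the level B3LYP-D3(BJ)/def2-SVP and the gas phase apply to every barrier here; either member's barrier starts from the reactant at its lowest located minimum; both kinds of energy rest on the geometries computed at B3LYP-D3(BJ)/def2-SVP, and the harmonic frequencies are computed there too; 298.15 K and 1 atm, ideal gas, are the conditions of the free energies.

For the cyanomethyl member the barrier in electronic energy is 28.6 kcal/mol, for the chloro member it is 30.7 kcal/mol; the cyanomethyl member's is the lower by 2.1 kcal/mol.

In free energy one finds a barrier of 25.7 kcal/mol for the cyanomethyl member and of 27.7 kcal/mol for the chloro member: the cyanomethyl member has the lower barrier, by 2.0 kcal/mol.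

Going from electronic energy to free energy, the barrier of the cyanomethyl member moves by -2.9 kcal/mol, that of the chloro member by -3.0 kcal/mol; the gap, the chloro member's barrier less the cyanomethyl member's, goes from +2.1 kcal/mol to +2.0 kcal/mol: a move of 0.1 kcal/mol.

Taking the counted pairs of the class together, 130 pairs of 110 reactions, a gap moves by 0.2 kcal/mol in the median where a barrier moves by 2.9 kcal/mol (sizes alone), and by 0.6 kcal/mol or less in eight pairs of ten; 61 of the pairs have a gap that is called in electronic energy: in free energy the order is kept in 60 of these, turned round in none and too close to call in 1; this pair is one of those counted.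

If a further pair of this class is in question, the estimate of the gap in free energy is the gap in electronic energy, to within 0.6 kcal/mol in eight cases of ten; the barriers themselves move at least twice as far: 2.9 kcal/mol in the median against 0.2 kcal/mol; none of these numbers says how accurate the harmonic treatment is.

Worked on this pair: a move of 0.1 kcal/mol, within the allowance of 0.6 kcal/mol; the order of the two holds, with the cyanomethyl member the lower in electronic energy as in free energy.

How often such an estimate holds was counted on some computed cases of the class; for further cases it may hold less often.

The electronic barriers are better taken from ωB97M-V/def2-TZVP, which on the same geometries gives 35.6 kcal/mol for the cyanomethyl member and 37.6 kcal/mol for the chloro member.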